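Which groups sit at the reacting atoms? On one side of the drawing, each alkene carbon carries one cyano group. The other molecule offers two neighbouring ring methylene carbons, and an acetyl group and a methyl group stand elsewhere on its ring. The reaction as drawn is `CC(=O)[C:11]1=[CH:9][CH2:8][CH2:7][CH:3]=[C:10]1C.N#C/[CH:6]=[CH:4]\C#N>>CC(=O)[c:11]1[cH:9][cH:8][cH:7][cH:3][c:10]1C.N#C[CH2:6][CH2:4]C#N`.

The step drawn here, read from left to right, is a transfer of two hydrogens from a dihydroarene to an alkene, drawn as one step.

What are the two molecules on the left? `CC(=O)[C:11]1=[CH:9][CH2:8][CH2:7][CH:3]=[C:10]1C` is a six-membered carbon ring with an acetyl group on C11 and a methyl group on C10. Its methylene carbons are C8, which holds the named H8, and C7, which holds the named H7. `N#C/[CH:6]=[CH:4]\C#N` is a cis alkene: C6 and C4 share the double bond, and each bears one hydrogen along with its cyano group.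

What stands on the right? `CC(=O)[c:11]1[cH:9][cH:8][cH:7][cH:3][c:10]1C` is a ketone on a benzene ring, with the acetyl group on C11 and the methyl group on the neighbouring C10. `N#C[CH2:6][CH2:4]C#N` is a saturated dinitrile, in which C6 and C4 are methylene carbons.

Which bonds differ between the two sides? Two bonds form and two break. H8-C6 and H7-C4 are new on the product side, while C8-H8 and C7-H7 are gone. C6-C4 drops to a single bond. In the ring, C8-C7, C8-C9, C7-C3 and C10-C11 gain double-bond character. C3-C10 and C11-C9, drawn double on the left, are bonds of the benzene ring on the right.

Each reaction energy is the difference between the separate, relaxed molecules of the two sides: what the product side has, less what the reactant side has; throughout this class two molecules become two others; the level is B3LYP-D3(BJ)/def2-SVP in the gas phase, for geometries and harmonic frequencies too.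

The electronic reaction energy of this step, -38.7 kcal/mol, becomes -37.5 kcal/mol with zero-point energy: the correction amounts to +1.2 kcal/mol.

Zero-point energy is what vibrations hold even at absolute zero: the correction is the product side's zero-point energy less the reactant side's.

Over 2,071 computed steps of every class in which two molecules become two others (up to 23 non-hydrogen atoms), around a median of +1.2 kcal/mol, four in five of the corrections lie from -0.2 kcal/mol to +1.8 kcal/mol; so a step of no known class is estimated by its electronic reaction energy plus 1.2 kcal/mol, with 1.4 kcal/mol as the margin. A step run backwards has the opposite correction, though, so that estimate holds only for steps like those counted.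

In this class by itself 42 steps are counted: a median correction of +1.2 kcal/mol, with four in five from +0.8 kcal/mol to +1.4 kcal/mol; this step lies inside that range.

For a further step of the class: add 1.2 kcal/mol to its electronic reaction energy to obtain the one with zero-point energy; margin 0.4 kcal/mol, as far as that range reaches from the median; the two margins come from how far the corrections scatter; the error of the level itself is in neither.

For this step the coarser estimate, -37.5 kcal/mol, meets the computed value to the tenth.

With the class's median, -38.7 kcal/mol plus 1.2 kcal/mol, the estimate for this step, -37.5 kcal/mol, meets the computed value to the tenth; of the two rules neither lands nearer.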